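Which bonds have to be made and broken in `CC(C)(C)[S@:1](=[O:2])[S:8][CH2:6]c1cccc(Cl)c1>>CC(C)(C)[S:1][OH:2].Clc1cccc([CH:6]=[S:8])c1`, and what sits at the atoms that carry them?

H6-O2 has to form, while H6-C6 and S8-S1 have to break. The step drawn here, read from left to right, is a syn elimination of a thiosulfinate over five centres, giving a thiocarbonyl compound and a sulfenic acid.

The thiosulfinate is the one molecule on the left. Its S1 bears three partners as drawn: a tert-butyl group, O2 through a double bond, and S8 through a single bond. The drawing gives S1 a defined configuration. S8 has two neighbours, S1 and C6, and links the sulfur end of the molecule to the benzylic end. C6 is a methylene carbon: it carries H6, a second hydrogen and a benzene ring, and on that ring a chlorine stands meta to C6.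

Two molecules stand on the right. The sulfenic acid holds the tert-butyl group on S1, and S1-O2 drops to a single bond. O2 carries the former H6 as its hydroxyl hydrogen. S1 has two neighbours here, and the drawing gives it no configuration. In the thiocarbonyl compound, C6-S8 rises to a double bond. C6 there has one hydrogen, the chlorinated ring and S8, and S8 is a terminal atom with C6 as its sole neighbour. At the saddle point, the reacting atoms H6, O2, S1, S8 and C6 form a ring of five atoms.

Every structure stays as optimised in the gas phase; a solvent model changes the energy alone; all barriers rest on electronic energies from B3LYP-D3(BJ)/def2-SVP; each barrier stands above the reactant at its lowest located minimum. This step's barrier stands at 14.8 kcal/mol in the gas phase and at 15.2 kcal/mol in a conductor-like polarizable continuum model of toluene; the shift with the change of medium is +0.4 kcal/mol. Looking at all 96 counted steps of this class, eight of ten shifts lie from +0.1 kcal/mol to +0.8 kcal/mol, around a median of +0.5 kcal/mol; this step is one of the counted; it lies within that span. Should a further step of the class come up, the estimate of the barrier in the conductor-like model of toluene is the value in the gas phase plus 0.5 kcal/mol; the margin that goes with the estimate is 0.4 kcal/mol, the span's greatest distance from the median; the margin is on the shift alone, not on how true the continuum model is; at 0.4 kcal/mol the margin is over half of the median's 0.5 kcal/mol: the rule says which way the barrier shifts rather than how far. Taking this step as the case, 14.8 kcal/mol plus 0.5 kcal/mol is 15.3 kcal/mol, and the calculation in the conductor-like model of toluene has 15.2 kcal/mol, so that 0.1 kcal/mol lies between the two, inside the margin; had nothing been added, 0.4 kcal/mol would lie between the two. A basis as small as def2-SVP describes oxidised sulfur poorly. On the same geometries the more reliable ωB97M-V/def2-TZVP gives this step a gas-phase barrier of 24.1 kcal/mol.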